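`CC[C:1]#[N+:6][CH2-:3].Fc1ccc([C:5]#[CH:2])cc1>>CC[C:1]1=[N:6][CH2:3][CH:2]=[C:5]1c1ccc(F)cc1`

`CC[C:1]#[N+:6][CH2-:3].CC(C)[C:5]#[CH:2]>>CC[C:1]1=[N:6][CH2:3][CH:2]=[C:5]1C(C)C`

The two reactions drawn here belong to one class: read from left to right, each is a 1,3-dipolar cycloaddition of a nitrile ylide to an alkyne.

One group is changed between the two structures: the substituent on C5 of the alkyne, a benzene ring with a fluorine on it in the 4-fluorophenyl member and a branched three-carbon group in the isopropyl member. Everything else is drawn alike. Both members use the same nitrile ylide: C1 carries an ethyl group and is triple-bonded to N6, which bears a formal positive charge, and N6 is singly bonded to C3, a methylene end with a formal negative charge. The partner in each member is a terminal alkyne: C2 carries one hydrogen and C5 carries the changed group. Two bonds form, C1-C5 and C3-C2, and no bond breaks as drawn. C5-C2 drops from a triple to a double bond. The changed group sits directly on C5, an atom that gains a bond; in the 4-fluorophenyl member the fluorine stands on the ring position opposite the carbon attached to C5. Each product is a five-membered ring of C1, N6, C3, C2 and C5, with double bonds between C1 and N6 and between C2 and C5, and C3 as the ring methylene.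

Both media use one set of geometries, optimised in the gas phase; both members' barriers are counted from the separated molecules; gaps of 1.0 kcal/mol or less are left uncalled; the kind of energy and the level stay the same throughout: electronic energy, at B3LYP-D3(BJ)/def2-SVP.

In the gas phase the barrier is 4.2 kcal/mol for the 4-fluorophenyl member and 5.8 kcal/mol for the isopropyl member; the gap is 1.6 kcal/mol, and the lower barrier is the 4-fluorophenyl member's.

In a conductor-like polarizable continuum model of acetonitrile the calculation gives 6.0 kcal/mol for the 4-fluorophenyl member and 7.5 kcal/mol for the isopropyl member; the 4-fluorophenyl member's is the lower by 1.5 kcal/mol.

The 4-fluorophenyl member's barrier moves by +1.8 kcal/mol from the gas phase to the conductor-like model of acetonitrile, the isopropyl member's by +1.7 kcal/mol; the isopropyl member's barrier less the 4-fluorophenyl member's makes a gap of +1.6 kcal/mol before the change and of +1.5 kcal/mol after, a move of 0.1 kcal/mol.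

Across 164 counted pairs of 191 reactions in this class, the sizes of the moves have these medians: 1.8 kcal/mol for a barrier, 0.5 kcal/mol for a gap; for eight of ten gaps the move is 0.9 kcal/mol or less; 113 of the pairs have a gap that is called in the gas phase: in the conductor-like model of acetonitrile the order is kept in 104 of these, turned round in none and too close to call in 9; this pair is one of those counted.

When a further pair of the class is taken up, take the gap in the gas phase as the estimate of the gap in the conductor-like model of acetonitrile, usually to within 0.9 kcal/mol; the barriers themselves move at least twice as far: 1.8 kcal/mol in the median against 0.5 kcal/mol; these numbers are on the change of medium alone, not on how true the continuum model is.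

Here the gap moves by 0.1 kcal/mol, which is within the allowance of 0.9 kcal/mol; the pair's order holds: the 4-fluorophenyl member has the lower barrier in the gas phase and in the conductor-like model of acetonitrile.

How often such an estimate holds was counted on some computed cases of the class; for further cases it may hold less often.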